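A: If one step can be quoted with several barriers, what does "the barrier" actually mean?

B: Let's begin with the drawing, because everything else hangs on it: `COc1ccc(/[CH:9]=[N+:7](/C)[O-:4])cc1.FC[C:3]#[CH:1]>>COc1ccc([C@H:9]2[N:7](C)[O:4][C:3](CF)=[CH:1]2)cc1`. C9 carries a hydrogen and the benzene ring with its methoxy group, and it is double-bonded to N7. N7 carries a methyl group and O4, and it bears the formal positive charge, while O4 bears the formal negative one. In the other molecule, C1 is the terminal alkyne carbon with its hydrogen, and C3 carries the fluoromethyl group. Two bonds form, C9-C1 and O4-C3, and they close a ring of five atoms. C9-N7 drops to a single bond, and the product has C1-C3 drawn as a double bond.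

The step drawn here, read from left to right, is a 1,3-dipolar cycloaddition of a nitrone to an alkyne.

So, how high is the saddle point on the way to that ring? And how does the quoted height depend on the kind of energy and on the method? All the numbers from here on describe one saddle point, and each is correct for what it counts.

To answer, we need a convention: unless something else is named, an energy here is an electronic energy at ωB97M-V/def2-TZVP on geometries from B3LYP-D3(BJ)/def2-SVP in the gas phase and a barrier is counted from the separated molecules. On that footing the step has a 12.9 kcal/mol barrier at ωB97M-V/def2-TZVP//B3LYP-D3(BJ)/def2-SVP in the gas phase, in electronic energy, above the separated molecules.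

Now walk through the kinds of energy. Zero-point energy is the first addition, and the calculation arrives at a 13.7 kcal/mol barrier at ωB97M-V/def2-TZVP//B3LYP-D3(BJ)/def2-SVP in the gas phase, in electronic energy with zero-point energy, above the separated molecules. Enthalpy is the next kind, and here the step has a 13.2 kcal/mol barrier at ωB97M-V/def2-TZVP//B3LYP-D3(BJ)/def2-SVP in the gas phase, in enthalpy, above the separated molecules. Free energy comes after that, with a 26.2 kcal/mol barrier at ωB97M-V/def2-TZVP//B3LYP-D3(BJ)/def2-SVP in the gas phase, in free energy (harmonic, 1 atm), above the separated molecules.

The treatment of low modes after Grimme gives each vibration an entropy between that of a harmonic oscillator and that of a free rotor, closer to the rotor the softer the vibration, while zero-point energy and enthalpy stay harmonic. With that treatment the step has a 26.9 kcal/mol barrier at ωB97M-V/def2-TZVP//B3LYP-D3(BJ)/def2-SVP in the gas phase, in free energy (low modes after Grimme, 1 atm), above the separated molecules.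

The standard state is the remaining choice. Changing it gives a 24.3 kcal/mol barrier at ωB97M-V/def2-TZVP//B3LYP-D3(BJ)/def2-SVP in the gas phase, in free energy (harmonic, 1 M), above the separated molecules. The same change with the low-mode treatment gives a 25.0 kcal/mol barrier at ωB97M-V/def2-TZVP//B3LYP-D3(BJ)/def2-SVP in the gas phase, in free energy (low modes after Grimme, 1 M), above the separated molecules.

Next, keep the geometries and change the method. One set of structures, the saddle point and the minima on both sides as optimised at B3LYP-D3(BJ)/def2-SVP, gives a barrier in electronic energy above the separated molecules in the gas phase of 8.7 kcal/mol at B3LYP-D3(BJ)/def2-SVP, 12.7 kcal/mol at M06-2X/6-311+G(d,p), 14.8 kcal/mol at M06-2X/def2-TZVP, 13.9 kcal/mol at ωB97X-D/6-311+G(d,p) and 12.9 kcal/mol at ωB97M-V/def2-TZVP. Now take the methods one at a time. Set against B3LYP-D3(BJ)/def2-SVP, M06-2X/6-311+G(d,p)//B3LYP-D3(BJ)/def2-SVP raises the barrier, counted from the separated molecules, by 4.0 kcal/mol; both barriers are in electronic energy in the gas phase. Set against B3LYP-D3(BJ)/def2-SVP, M06-2X/def2-TZVP//B3LYP-D3(BJ)/def2-SVP raises the barrier, counted from the separated molecules, by 6.1 kcal/mol; both barriers are in electronic energy in the gas phase. Set against B3LYP-D3(BJ)/def2-SVP, ωB97X-D/6-311+G(d,p)//B3LYP-D3(BJ)/def2-SVP raises the barrier, counted from the separated molecules, by 5.2 kcal/mol; both barriers are in electronic energy in the gas phase.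

That leaves the place where the step leads, the ring of `COc1ccc([C@@H]2C=C(CF)ON2C)cc1`. The step has a -36.1 kcal/mol reaction energy at B3LYP-D3(BJ)/def2-SVP in the gas phase, in electronic energy, between the minima at the two ends of the path. It also has a -41.2 kcal/mol reaction energy at ωB97M-V/def2-TZVP//B3LYP-D3(BJ)/def2-SVP in the gas phase, in electronic energy, between the minima at the two ends of the path.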